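`C[Si:5](C)(C)[N:8](c1ccc(Br)cc1)[CH:3]=[O:6]`

I start with the drawing. N8 carries three groups. One is a trimethylsilyl group, attached through Si5. One is a phenyl ring with a bromine opposite the nitrogen. One is a formyl group, with C3 bonded to N8 and O6 doubly bonded to C3. The route from N8 to O6 runs through C3.

Here is the step: `C[Si:5](C)(C)[N:8](c1ccc(Br)cc1)[CH:3]=[O:6]>>C[Si:5](C)(C)[O:6]/[CH:3]=[N:8]/c1ccc(Br)cc1`

The step drawn here, read from left to right, is a 1,3-shift of a silyl group from nitrogen to oxygen.

Now I read the bonds off both sides. Si5-O6 forms. Si5-N8 breaks. N8-C3 rises to a double bond. C3-O6 drops to a single bond. C3 keeps its hydrogen. The three methyl groups stay on Si5, and the ring and its bromine stay as drawn.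

That gives me four questions. How high is the barrier? From which point is it counted? What happens to it at other levels on the same geometries? What happens to it in a continuum medium?

I need an energy now. The level is ωB97M-V/def2-TZVP//B3LYP-D3(BJ)/def2-SVP in the gas phase and the energies are given in electronic energy, unless something else is named; a barrier is counted from the reactant at its lowest located minimum.

I take the height of the saddle point. The calculation gives a barrier of 18.5 kcal/mol in electronic energy above the reactant at its lowest located minimum at ωB97M-V/def2-TZVP//B3LYP-D3(BJ)/def2-SVP in the gas phase.

Next comes the zero. One molecule goes in here, with no second partner to count. The minimum at the reactant end of the path is a starting point of its own. Counted from there, I write down a barrier of 18.5 kcal/mol in electronic energy above the minimum at the reactant end of the path at ωB97M-V/def2-TZVP//B3LYP-D3(BJ)/def2-SVP in the gas phase.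

Now the level. I line up all five values at once. Keeping the structures of the saddle point and of the minima on both sides as B3LYP-D3(BJ)/def2-SVP gave them, the barrier in electronic energy above the reactant at its lowest located minimum in the gas phase is 20.1 kcal/mol at B3LYP-D3(BJ)/def2-SVP, 19.1 kcal/mol at B3LYP-D3(BJ)/6-31G(d), 19.6 kcal/mol at M06-2X/def2-TZVP, 20.1 kcal/mol at ωB97X-D/def2-TZVP and 18.5 kcal/mol at ωB97M-V/def2-TZVP.

I then compare each one with the level that produced the geometries, one at a time.

In electronic energy in the gas phase, the change from B3LYP-D3(BJ)/def2-SVP to B3LYP-D3(BJ)/6-31G(d)//B3LYP-D3(BJ)/def2-SVP moves the barrier, counted from the reactant at its lowest located minimum, by 1.0 kcal/mol, which counts as about the same.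

I move to the next comparison. In electronic energy in the gas phase, the change from B3LYP-D3(BJ)/def2-SVP to M06-2X/def2-TZVP//B3LYP-D3(BJ)/def2-SVP moves the barrier, counted from the reactant at its lowest located minimum, by 0.5 kcal/mol, which counts as about the same.

One comparison remains. In electronic energy in the gas phase, the change from B3LYP-D3(BJ)/def2-SVP to ωB97X-D/def2-TZVP//B3LYP-D3(BJ)/def2-SVP moves the barrier, counted from the reactant at its lowest located minimum, by 0.0 kcal/mol, which counts as about the same.

The medium comes last. Two solvents and two continuum models make four cases, and I go through them in turn.

I begin with the first solvent. Going from the gas phase to a conductor-like polarizable continuum model of acetonitrile at B3LYP-D3(BJ)/def2-SVP, in electronic energy, moves the barrier, counted from the reactant at its lowest located minimum, by 0.8 kcal/mol, which counts as about the same.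

I keep that solvent and change the model. Going from the gas phase to the SMD (solvation model based on density) continuum model of acetonitrile at B3LYP-D3(BJ)/def2-SVP, in electronic energy, moves the barrier, counted from the reactant at its lowest located minimum, by 0.2 kcal/mol, which counts as about the same.

I turn to the other solvent. Going from the gas phase to a conductor-like polarizable continuum model of toluene at B3LYP-D3(BJ)/def2-SVP, in electronic energy, moves the barrier, counted from the reactant at its lowest located minimum, by 0.4 kcal/mol, which counts as about the same.

One case is left. Going from the gas phase to the SMD (solvation model based on density) continuum model of toluene at B3LYP-D3(BJ)/def2-SVP, in electronic energy, moves the barrier, counted from the reactant at its lowest located minimum, by 0.1 kcal/mol, which counts as about the same.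

Where does the step lead? I still need the two ends of the path compared.

The path shows a reaction energy of 2.0 kcal/mol in electronic energy between the minima at the two ends of the path at B3LYP-D3(BJ)/def2-SVP in the gas phase.

The step ends with a reaction energy of 0.3 kcal/mol in electronic energy between the minima at the two ends of the path at ωB97M-V/def2-TZVP//B3LYP-D3(BJ)/def2-SVP in the gas phase.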